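`C[N+:1]([BH-:6](C1CC1)C1CC1)=[CH2:4]>>C[N:1]([B:6](C1CC1)C1CC1)[CH3:4]`

`C[N+:1]([BH-:6](c1ccco1)c1ccco1)=[CH2:4]>>C[N:1]([B:6](c1ccco1)c1ccco1)[CH3:4]`

The pair shown is made of two reactions of a single class: from left to right as drawn, a hydride shift from boron to carbon in the Lewis adduct of a borane and an imine each time.

Both reactions have the same four reacting atoms: N1, C4, B6 and H6. The left-hand side of each is one molecule in which N1 carries a methyl group, a double bond to the methylene carbon C4, a bond to B6 and a formal positive charge. B6 carries H6, two identical groups and a formal negative charge. The right-hand side of each is again one molecule, free of formal charges. In it, N1 bears two methyl groups, one of them built on C4, and B6 bears three substituents: N1 and the two identical groups. The right-hand side has the new bond H6-C4. B6-H6 is gone, and C4-N1 drops to a single bond. The one group that is changed is the pair of substituents on boron. The cyclopropyl member has two cyclopropyl groups, each a three-membered carbon ring. The 2-furyl member has two 2-furyl groups, each a five-membered ring of four carbons and one oxygen, joined through the ring carbon next to the oxygen. On each side, both groups sit directly on B6, an atom whose bonds change, and N1 stands between B6 and C4.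

Two reaction energies within 1.0 kcal/mol of each other are too close to call; otherwise the more negative one is named as the lower; the reaction energies compared are electronic ones, for the gas phase; a reaction energy is, for both members, the difference between the reactant and the product, each at its lowest located minimum, left-hand side subtracted from right-hand side; the structures of reactants and products were optimised once, at B3LYP-D3(BJ)/def2-SVP, and both levels use them.

The cyclopropyl member's reaction energy at B3LYP-D3(BJ)/def2-SVP amounts to -30.8 kcal/mol, the 2-furyl member's to -32.2 kcal/mol, so that the 2-furyl member lies 1.4 kcal/mol lower.

The cyclopropyl member has a reaction energy of -30.3 kcal/mol at ωB97M-V/def2-TZVP, the 2-furyl member one of -29.3 kcal/mol; neither is named as the lower, since 1.0 kcal/mol is too close to call.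

Subtracting the cyclopropyl member's reaction energy from the 2-furyl member's gives the energy of a formal exchange: the 2-furyl member's reaction forwards, the cyclopropyl member's backwards.

Between B3LYP-D3(BJ)/def2-SVP and ωB97M-V/def2-TZVP the shifts in reaction energy are +0.5 kcal/mol for the cyclopropyl member, +2.9 kcal/mol for the 2-furyl member; that takes the difference from -1.4 kcal/mol to +1.0 kcal/mol: a change of 2.4 kcal/mol.

From 80 reactions of this class 115 pairs were formed and counted: 0.3 kcal/mol is the median size of a difference's change, 0.3 kcal/mol that of a reaction energy's shift; in eight pairs out of ten the change is 0.6 kcal/mol or less; a lower member is named at B3LYP-D3(BJ)/def2-SVP in 79 pairs; at ωB97M-V/def2-TZVP that member stays lower in 74, gives way in none, and the call is too close in 5; that count includes this pair.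

If a further pair from the class is to be judged, the difference at B3LYP-D3(BJ)/def2-SVP serves as the estimate at ωB97M-V/def2-TZVP, to within 0.6 kcal/mol eight times out of ten; the lower member stays the lower in 74 of 79 pairs that can be ranked; in this class one reaction energy alone shifts no more than a difference changes: 0.3 kcal/mol against 0.3 kcal/mol in the median; the accuracy of either level is not what these counts test.

Carried over unchanged, this pair's difference would be off by 2.4 kcal/mol, outside the 0.6 kcal/mol allowed; at B3LYP-D3(BJ)/def2-SVP the lower reaction energy belongs to the 2-furyl member; at ωB97M-V/def2-TZVP the call is too close.

How often such an estimate holds was counted on some computed cases of the class; for further cases it may hold less often.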